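`c1ccc([C:7]2=[N:2][C@H:4](c3ccoc3)[CH2:1]2)cc1`

How far does the barrier of this ring opening move between two kinds of calculation, and what do I allow for on a next step of the same kind?

Start with the bonds in question, C1-C4, C1-C7, N2-C4 and C7-N2, and with the reaction that holds them: `c1ccc([C:7]2=[N:2][C@H:4](c3ccoc3)[CH2:1]2)cc1>>c1ccc([C:7](/[N:2]=[CH:4]/c2ccoc2)=[CH2:1])cc1`.

The step drawn here, read from left to right, is a four-electron ring opening of a 1-azetine.

Take the reactant atom by atom. Its central ring has four members: C1, C4, N2 and C7. C7 carries the ring's double bond to N2, and outside the ring it bears a phenyl group. N2 bears no substituent beyond its two ring bonds. C4 is a stereocentre as drawn: it bears one hydrogen and a furan ring, joined through a furan carbon that has no bond to the furan oxygen. C1 is a methylene carbon with two hydrogens, and it links C4 to C7.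

Now the changes. One bond breaks: C1-C4, the ring bond between the methylene carbon and the carbon bearing the furan ring. No new pair of atoms is joined. C1-C7 rises to a double bond, N2-C4 rises to a double bond, and C7-N2 drops to a single bond. Reactant and product are isomers, and every hydrogen stays on its carbon. Neither the phenyl ring nor the furan ring changes a bond as drawn.

What is new in the product is an open chain with two double bonds on either side of N2: C1 is a terminal methylene end on C7, and C4, no longer a stereocentre, is a carbon of an imine unit bearing its hydrogen and the furan ring.

Geometries from B3LYP-D3(BJ)/def2-SVP; on them electronic energies in the gas phase, barriers from the reactant at its lowest located minimum.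

This step's barrier reads 27.1 kcal/mol at B3LYP-D3(BJ)/def2-SVP and 31.3 kcal/mol at ωB97M-V/def2-TZVP, a move by +4.2 kcal/mol.

Over 328 steps of the class, computed alike, that change has a median of +3.7 kcal/mol; its middle eight tenths run from +2.7 kcal/mol to +5.3 kcal/mol: this step lies inside that span.

Add the class's median to a barrier at B3LYP-D3(BJ)/def2-SVP: in eight of ten or more of these steps the sum lay within 1.6 kcal/mol of the barrier at ωB97M-V/def2-TZVP; on a next step of the class allow for as much.

For this step the sum is 30.8 kcal/mol and the barrier at ωB97M-V/def2-TZVP 31.3 kcal/mol: 0.5 kcal/mol apart, within the allowance.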